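In the reaction `C[Si](C)(C)C[C-:7]([CH:5]=[CH2:2])[N+:8]#[C:4]C>>C[Si](C)(C)C[C:7]1=[CH:5][CH2:2][C:4](C)=[N:8]1`, the one bond to be made is C4-C2, and what has to be given up lies in multiple bonds between atoms already linked. The step drawn here, read from left to right, is a 1,5-electrocyclisation of a C-vinyl nitrile ylide. The reactant `[CH2:2]=[CH:5][C-:7](C[Si](C)(C)C)[N+:8]#[C:4]C` is neutral overall and carries two formal charges on adjacent atoms: a negative charge on C7 and a positive charge on N8. C7 has three substituents: N8, the vinyl group made up of C5 and C2, and a trimethylsilylmethyl group, whose methylene carbon links C7 to the silicon atom. N8 is joined to C4 by a triple bond, and C4 bears a methyl group. C5 carries one hydrogen, and C2, the methylene end of the vinyl group, carries two. The atoms C2, C5, C7, N8 and C4 form an open chain of five atoms, and the new bond joins its two ends. C5-C2 drops to a single bond and C7-C5 rises to a double bond. The triple bond between nitrogen and carbon becomes a double bond, and both formal charges are gone. The product `C[C:4]1=[N:8][C:7](C[Si](C)(C)C)=[CH:5][CH2:2]1` has a five-membered ring of four carbons and one nitrogen, closed by C4-C2, in which C2 is a ring methylene, C4 bears its methyl group and a double bond to N8, and C7 keeps the trimethylsilylmethyl group. The silicon atom and its three methyl groups stand outside the ring, separated from C7 by the methylene carbon. The geometries come from B3LYP-D3(BJ)/def2-SVP; the barriers, electronic energies in the gas phase, count from the reactant at its lowest located minimum. This step's barrier is 12.9 kcal/mol at B3LYP-D3(BJ)/def2-SVP and 9.8 kcal/mol at ωB97M-V/def2-TZVP: it moves by -3.1 kcal/mol. The class's own record, 65 steps computed alike: a median move of -2.7 kcal/mol, eight of ten from -3.4 kcal/mol to -2.3 kcal/mol: this step lies inside that span. In eight of ten or more of these steps the class's median, added to the barrier at B3LYP-D3(BJ)/def2-SVP, gave the barrier at ωB97M-V/def2-TZVP to within 0.7 kcal/mol: on a next step of the class computed alike allow for that much. For this step too the sum came within the allowance: 10.2 kcal/mol, 0.4 kcal/mol from its barrier at ωB97M-V/def2-TZVP; with nothing added the two barriers lie 3.1 kcal/mol apart; this step is itself among the 65 steps counted.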